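I start with the drawing: `CC(C)O[C:4](=[CH2:6])[CH-:7][N+:8](C)=[CH2:9]>>CC(C)O[C:4]1=[CH:7][N:8](C)[CH2:9][CH2:6]1`. C4 carries an isopropoxy group and is double-bonded to the methylene end C6. C7 stands next to C4 and bears the formal negative charge. N8 carries a methyl group and the formal positive charge, and it is double-bonded to the methylene end C9. So the two methylene ends lie at the far ends of one chain of five atoms.

I commit to the bond changes. C9-C6 forms. N8-C9 drops to a single bond. C4-C6 drops to a single bond. C7-C4 rises to a double bond. The product as drawn holds a five-membered ring and carries no formal charges.

As drawn, from left to right, this step is a 1,5-electrocyclisation of a C-vinyl azomethine ylide.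

Four questions are open. How high is the climb to the saddle point? What becomes of that height when I change the kind of energy? From which point do I count it? Where does the step end?

I need an energy now. Unless something else is named, an energy here is an electronic energy at ωB97M-V/def2-TZVP on geometries from B3LYP-D3(BJ)/def2-SVP in the gas phase and a barrier is counted from the reactant at its lowest located minimum.

For the bare electronic energy, the calculation finds a 9.1 kcal/mol barrier in electronic energy above the reactant at its lowest located minimum at ωB97M-V/def2-TZVP//B3LYP-D3(BJ)/def2-SVP in the gas phase.

I take the kinds of energy one at a time. With zero-point energy included, the step has an 8.8 kcal/mol barrier in electronic energy with zero-point energy above the reactant at its lowest located minimum at ωB97M-V/def2-TZVP//B3LYP-D3(BJ)/def2-SVP in the gas phase.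

Enthalpy is next, and the step carries an 8.3 kcal/mol barrier in enthalpy above the reactant at its lowest located minimum at ωB97M-V/def2-TZVP//B3LYP-D3(BJ)/def2-SVP in the gas phase. I also check this move at the geometry level: the barrier, counted from the reactant at its lowest located minimum, moves by 0.8 kcal/mol when enthalpy takes the place of electronic energy at B3LYP-D3(BJ)/def2-SVP in the gas phase: the two values count as about the same.

Harmonic free energy comes after that, and here I write down a 9.4 kcal/mol barrier in free energy (harmonic, 1 atm) above the reactant at its lowest located minimum at ωB97M-V/def2-TZVP//B3LYP-D3(BJ)/def2-SVP in the gas phase.

Now the soft vibrations. The treatment of low modes after Grimme gives each vibration an entropy between that of a harmonic oscillator and that of a free rotor, closer to the rotor the softer the vibration, and it leaves zero-point energy and enthalpy harmonic. With that treatment, the step has a 9.3 kcal/mol barrier in free energy (low modes after Grimme, 1 atm) above the reactant at its lowest located minimum at ωB97M-V/def2-TZVP//B3LYP-D3(BJ)/def2-SVP in the gas phase.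

The standard state is the last thing I change. The harmonic treatment then gives a 9.4 kcal/mol barrier in free energy (harmonic, 1 M) above the reactant at its lowest located minimum at ωB97M-V/def2-TZVP//B3LYP-D3(BJ)/def2-SVP in the gas phase. The Grimme treatment gives a 9.3 kcal/mol barrier in free energy (low modes after Grimme, 1 M) above the reactant at its lowest located minimum at ωB97M-V/def2-TZVP//B3LYP-D3(BJ)/def2-SVP in the gas phase.

Now the starting point. The drawing has one molecule, so I have no separate partners to set aside. The path has a reactant end, and its minimum is a starting point of its own. Counted from there, the step has a 10.2 kcal/mol barrier in electronic energy above the minimum at the reactant end of the path at ωB97M-V/def2-TZVP//B3LYP-D3(BJ)/def2-SVP in the gas phase.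

Last, the end of the step. The ring closure shows a -39.9 kcal/mol reaction energy in electronic energy between the minima at the two ends of the path at ωB97M-V/def2-TZVP//B3LYP-D3(BJ)/def2-SVP in the gas phase. The step also carries a -33.7 kcal/mol reaction energy in electronic energy between the minima at the two ends of the path at B3LYP-D3(BJ)/def2-SVP in the gas phase.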